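In `[CH:6]#[N+:5][NH-:3].COC[C:7](C)=[CH2:9]>>COC[C@@:7]1(C)[CH:6]=[N:5][NH:3][CH2:9]1`, C6 and N3 each bear a single hydrogen, C7 bears a methyl group and a methoxymethyl group, and C9 is an unsubstituted methylene end. The step drawn here, read from left to right, is a 1,3-dipolar cycloaddition of a nitrile imine to an alkene. The nitrile imine is a chain of three heavy atoms: C6, N5 and N3. C6 is joined to N5 by a triple bond, N5 carries a formal positive charge, and N3, joined to N5 by a single bond, carries a formal negative charge, leaving the molecule neutral overall. The alkene holds one carbon-carbon double bond, C7-C9, between C7, which bears no hydrogen, and the terminal carbon C9. The methoxymethyl group is attached to C7 through its methylene carbon, and the ether oxygen sits on that carbon, capped by a methyl group. Two bonds form in this step: C6-C7 joins the carbon end of the nitrile imine to the substituted alkene carbon, and N3-C9 joins its nitrogen end to the methylene carbon. C6-N5 drops to a double bond, and C7-C9 drops to a single bond. The formal charges on N5 and N3 are gone in the product, which is drawn as neutral at every atom. New in the product is a five-membered ring, closed by the two new bonds and running through C7, C6, N5, N3 and C9. In this ring C6 and N3 each still carry their hydrogen, C9 is a ring methylene, and C7 is a quaternary carbon bearing the methyl and methoxymethyl groups, drawn as a stereocentre with a defined configuration. Both barriers are electronic energies in the gas phase, counted from the separated molecules, on geometries from B3LYP-D3(BJ)/def2-SVP. 4.9 kcal/mol at B3LYP-D3(BJ)/def2-SVP, 7.7 kcal/mol at B3LYP-D3(BJ)/def2-TZVP: this step's barrier moves by +2.8 kcal/mol between the two. In its class, 173 steps computed alike, the same change comes to +2.6 kcal/mol in the median and to between +2.1 kcal/mol and +3.9 kcal/mol in eight of ten: this step lies inside that span. A next step of this class computed alike: its barrier at B3LYP-D3(BJ)/def2-SVP plus the class's median, give or take 1.3 kcal/mol, is what to expect at B3LYP-D3(BJ)/def2-TZVP: it held in eight of ten or more of these steps. This step's own sum, 7.5 kcal/mol, misses its barrier at B3LYP-D3(BJ)/def2-TZVP by 0.2 kcal/mol: within the allowance; taken as it is, the barrier at B3LYP-D3(BJ)/def2-SVP misses that at B3LYP-D3(BJ)/def2-TZVP by 2.8 kcal/mol; this step is one of the 173 steps counted.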